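Let us stand at the board for a moment with what the forecaster had: the drawn structures and the bonds that change, and no number of any kind from the calculation. We write the step out as drawn: `CCCN1Cc2c[c:3](OCCCC(=O)O)[cH:9][cH:1]c2C1=O.[CH3:6]>>CCCN1CC2=C[C:3](OCCCC(=O)O)[C@H:9]([CH3:6])[CH:1]=C2C1=O`.

The drawing shows an addition of a small carbon radical to a carbon of a six-membered aromatic ring.

Let us read the drawing slowly. On the left sits the substrate, a benzene ring fused to a five-membered lactam, with an ether chain on C3 that ends in a carboxylic acid. Beside it we have the methyl radical, whose carbon is C6. C9 is the ring carbon between C3 and C1. On the right, C9-C6 forms, and that is the one new bond. C3-C9 and C9-C1 are both drawn as single bonds in the product, which carries its unpaired electron on C3.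

The forecaster reasoned that the new bond would largely repay what the ring gives up. It expected an early transition state. The forecaster thought that the alkoxy oxygen would offer some stabilisation through its lone pair. It judged that the lactam carbonyl would give only a slight inductive effect. The forecaster concluded that the electronic barrier should resemble that for methyl addition to a plain benzene ring. It reasoned that two species merging into one would add a free energy penalty on top. It expected soft new modes in the transition state to offset part of that penalty. The forecaster expected the forming bond to remain long at the transition state because that transition state should be early.

Now we turn to the calculation. For everything that comes next, gas-phase free energy (298 K, 1 atm, low modes after Grimme) is meant, and barriers count from the separated molecules, save where noted.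

Geometries and energies were computed with OrbMol v2, a neural network potential.

How high is the climb? For this step the calculation arrives at a barrier of 18.9 kcal/mol. The blind forecast of 18.0 kcal/mol for the barrier was 0.9 kcal/mol too low. Only one starting conformer was followed.

Across the whole step we then write down a reaction energy of -4.0 kcal/mol, between the separate, relaxed molecules of the two sides.

Let us put the geometry on the board too, with the ring around the attacked carbon. The ring shows C3-C9 at 1.40 Å at the reactant end of the path, beside C9-C1 at 1.38 Å at the reactant end of the path. Next comes C3-C9 at 1.43 Å at the transition state, beside C9-C1 at 1.41 Å at the transition state. Then we write C3-C9 at 1.51 Å at the product end of the path, beside C9-C1 at 1.50 Å at the product end of the path.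

One bond is left to read, the new one. Its two entries are C9-C6 at 1.54 Å at the product end of the path and C9-C6 at 2.18 Å at the transition state. The forecast of 2.30 Å for C9-C6 was 0.12 Å too long. The potential was trained to reproduce ωB97M-V/def2-TZVPD results. A fit to DFT on like steps raised the energy of the separated reactants by four tenths of a kcal/mol.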